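`CC(C)Cc1cc[c:3]([C:1](=O)[N:8]=[N+:4]=[N-:5])cc1`

Okay, structures first. The ring carbon C3 carries C1, and C1 carries a carbonyl oxygen and N8. N8 is the start of an azide chain that runs on to N4 and N5, with a formal plus charge on N4 and a formal minus charge on N5. Para to C3 the ring bears an isobutyl group, and that group holds none of the labelled atoms. Here is the whole step as drawn: `CC(C)Cc1cc[c:3]([C:1](=O)[N:8]=[N+:4]=[N-:5])cc1>>CC(C)Cc1cc[c:3]([N:8]=[C:1]=O)cc1.[N:4]#[N:5]`.

As drawn, from left to right, this step is a Curtius rearrangement.

Now I compare the two sides, bond by bond. On the right, N8 sits on C3, so C3-N8 forms. C1 is no longer on C3, so C3-C1 breaks. N4 is no longer on N8, so N8-N4 breaks. N4 and N5 go off as `[N:4]#[N:5]`, a molecule of their own. N4-N5 is drawn double on the left and triple on the right. C1 stays on N8, and C1-N8 rises to a double bond. The carbonyl oxygen stays on C1 on both sides. The ring now carries N8, and N8 carries C1 with its oxygen: `CC(C)Cc1ccc(N=C=O)cc1`. That settles the list of drawn changes.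

Two conventions, and then I walk the path from the reactant end. Barriers are counted from the minimum at the reactant end of the path; unless something else is named they are given in electronic energy, in the gas phase, at B3LYP-D3(BJ)/def2-SVP. The bond orders are of Wiberg's kind, in the IAO basis.

Where does the transition state lie? The transition state lies at 22% of the stretch of the path in which the bonds change. Judged by how far the bond changes have come, the transition state is early. I fix my eyes on C3, N8 and N4 at that spot. At 22% of the stretch of the path in which the bonds change the electronic energy at B3LYP-D3(BJ)/def2-SVP in the gas phase is 41.0 kcal/mol above the minimum at the reactant end of the path, with C3-N8 at 2.12 Å (bond order 0.18), C3-C1 at 1.55 Å (0.81), N8-N4 at 1.75 Å (0.53). How high is the climb, then? The calculation comes to a barrier of 41.0 kcal/mol in electronic energy above the minimum at the reactant end of the path at B3LYP-D3(BJ)/def2-SVP in the gas phase. Right beside it I set a barrier of 32.0 kcal/mol in electronic energy above the minimum at the reactant end of the path at ωB97M-V/def2-TZVP//B3LYP-D3(BJ)/def2-SVP in the gas phase.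

Next I turn to the sequence. Do the bonds around N8 change together or one after the other? Along the path N8-N4 changes before C3-N8, and along the path C3-C1 lags behind N8-N4. Where on the path does each bond reach its midpoint? N8-N4 reaches half of its change at 17% of the stretch of the path in which the bonds change; C3-N8 reaches half of its change at 43% of that stretch; C3-C1 reaches half of its change at 44% of that stretch. Which of them has come further at the transition state? At the transition state, C3-N8 is less advanced than N8-N4, and N8-N4 is further along than C3-C1 at the transition state. The path runs in one stage.

I move on to C3 and its two neighbours, C1 and N8. At 74% of the stretch of the path in which the bonds change the electronic energy at B3LYP-D3(BJ)/def2-SVP in the gas phase is 15.1 kcal/mol below the minimum at the reactant end of the path, with C3-N8 at 1.47 Å (bond order 0.90), C3-C1 at 1.96 Å (0.12), N8-N4 at 2.55 Å (0.01). At 74% of that stretch the path is not yet at its end: the energy there lies 31.5 kcal/mol above the minimum at the product end of the path. The step as a whole has a -46.6 kcal/mol reaction energy in electronic energy between the minima at the two ends of the path at B3LYP-D3(BJ)/def2-SVP in the gas phase. This step's reaction energy is better taken from ωB97M-V/def2-TZVP, which on the same geometries gives -54.4 kcal/mol.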